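`Fc1ccccc1/[N:6]=[CH:7]/[C:3]1=[C:5]([CH3:1])CCC1>>Fc1ccccc1[NH:6]/[CH:7]=[C:3]1/CCC[C:5]1=[CH2:1]`

`c1ccc(/[N:6]=[CH:7]/[C:3]2=[C:5]([CH3:1])CCC2)cc1>>c1ccc([NH:6]/[CH:7]=[C:3]2/CCC[C:5]2=[CH2:1])cc1`

The pair shown is made of two reactions of a single class: each time, from left to right as drawn, a [1,5] sigmatropic shift of hydrogen from a methyl group, cis to the imine carbon and facing the lone pair of nitrogen, to the nitrogen of a 1-azadiene, giving a dienamine.

The single change between the two structures is the group on N6: the 2-fluorophenyl member carries a 2-fluorophenyl group there, the phenyl member a phenyl group. The left-hand side of each reaction is an imine built on a five-membered carbon ring. N6 is double-bonded to C7, C7 is singly bonded to the ring atom C3, and C3 is double-bonded to the ring atom C5, which bears the methyl carbon C1. H1 is one of the three hydrogens on C1. The right-hand side of each reaction is the dienamine, in which the former H1 stands on N6: the H1-N6 bond is new, and the H1-C1 bond is lost. C1-C5 rises to a double bond, and C1 is now a terminal methylene group. C3-C7 rises to a double bond. C5-C3 drops to a single bond, and C7-N6 drops to a single bond. N6 is now an amine nitrogen bonded to the former H1, C7 and the aryl group. On each side the varied group stands directly on N6, an atom whose bonds change. The fluorine atom of the 2-fluorophenyl member stands further off, on the ring carbon next to the one bonded to N6.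

Reactants and products keep their gas-phase structures, and the solvent model is applied to these in a single-point calculation; a reaction energy is, for both members, the difference between the reactant and the product, each at its lowest located minimum, left-hand side subtracted from right-hand side; only the medium changes; the reaction energies stay electronic and at B3LYP-D3(BJ)/def2-SVP; which member has the lower, that is the more negative, reaction energy is said only for differences above 1.0 kcal/mol.

In the gas phase the 2-fluorophenyl member shows a reaction energy of 3.7 kcal/mol, the phenyl member one of 4.8 kcal/mol: a difference of 1.1 kcal/mol, and the 2-fluorophenyl member lies lower.

The 2-fluorophenyl member has a reaction energy of 3.8 kcal/mol in a conductor-like polarizable continuum model of toluene, the phenyl member one of 4.7 kcal/mol; neither is named as the lower, since 0.9 kcal/mol is too close to call.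

Run the phenyl member's reaction forwards and the 2-fluorophenyl member's backwards, on paper: the energy of that exchange is the phenyl member's reaction energy less the 2-fluorophenyl member's.

The 2-fluorophenyl member's reaction energy shifts by +0.1 kcal/mol between the gas phase and the conductor-like model of toluene; the phenyl member's shifts by -0.1 kcal/mol; the difference was +1.1 kcal/mol and becomes +0.9 kcal/mol: a change of 0.2 kcal/mol.

For this class the count runs over 146 pairs, which draw on 120 reactions: one reaction energy shifts by 0.4 kcal/mol and a pair's difference by 0.5 kcal/mol (median sizes); in eight pairs out of ten the difference changes by 0.9 kcal/mol at most; a lower member is named in the gas phase in 95 pairs; in the conductor-like model of toluene that member stays lower in 87, gives way in none, and the call is too close in 8; this pair is one of the pairs counted for the class.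

If a pair is a new one of this class, no correction is applied: the difference in the gas phase is taken over in the conductor-like model of toluene, and eight times out of ten that misses by 0.9 kcal/mol or less; of the 95 ranked pairs the ranking survives in 87; in this class one reaction energy alone shifts no more than a difference changes: 0.4 kcal/mol against 0.5 kcal/mol in the median; the accuracy of the continuum model is not what these counts test.

This pair's own difference changes by 0.2 kcal/mol between the two settings, within the rule's 0.9 kcal/mol; the 2-fluorophenyl member lies lower in the gas phase, while in the conductor-like model of toluene no lower member can be named.

How often such an estimate holds was counted on some computed cases of the class; for further cases it may hold less often.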